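In `C[C:8](=[C:3](N)N)/[CH:7]=[C:2](/C)O>>C[C:8]1=[CH:7][C:2](C)(O)[C:3]1(N)N`, two amino groups sit on C3, and a methyl group and a hydroxyl group sit on C2. The bonds that change in this step: a carbon-carbon bond forms, a carbon-carbon single bond becomes a double bond and two carbon-carbon double bonds become single bonds; the members of its class, steps that start from one molecule, drawn from a public data set and recomputed here, share this pattern. For the class it counts which bonds change and which of them share an atom, nothing else in the molecule; no member has more than 10 non-hydrogen atoms. The reactant is an open-chain diene whose four carbons run in the order C3, C8, C7, C2: C3-C8 and C2-C7 are drawn as double bonds, with the single bond C8-C7 between them. C8, next to C3, carries a methyl group, and C7, next to C2, carries one hydrogen. The C2 end, with its hydroxyl group on a double-bond carbon, is an enol; the C3 end, with both amino groups on one double-bond carbon, is an enediamine. The step joins these two chain ends: C3-C2 forms, C3-C8 drops to a single bond, C2-C7 drops to a single bond, and C8-C7 rises to a double bond. At the saddle point the reacting atoms form a ring of four atoms. The product is a cyclobutene: its new four-membered ring holds C3 with the two amino groups, C2 with the methyl and hydroxyl groups, and a double bond between C8 and C7. The two barriers told here count from the minimum at the reactant end of the path; in this class one molecule passes through the saddle point; all at B3LYP-D3(BJ)/def2-SVP in the gas phase, the geometries and harmonic frequencies too. To the electronic barrier is added the change in zero-point energy, the energy that a molecule's vibrations keep even at absolute zero. -1.9 kcal/mol: that is the correction of this step, whose barrier is 51.5 kcal/mol in electronic energy and 49.6 kcal/mol with zero-point energy. The class is counted over 344 steps: their median correction is -1.3 kcal/mol, and four in five of them fall between -1.8 kcal/mol and -0.8 kcal/mol; the step told here lies under that range. With only the electronic barrier of a further step in hand: take off 1.3 kcal/mol, keep 0.5 kcal/mol as margin; at least four of five counted steps lay inside. Here: 51.5 kcal/mol less 1.3 kcal/mol leaves 50.2 kcal/mol, against 49.6 kcal/mol computed: 0.6 kcal/mol apart, outside the margin.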